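The bond that turns in `c1cccc2c1[nH]c(n2)CSc1[n:1]([c:4]([n:7]n1)-[c:3]1[cH:8]ccc[c:5]1Cl)[NH2:6]`, case A, is C4-C3, which joins a benzene ring bearing chlorine to a triazole ring whose far carbon carries a sulfur link to a benzimidazole. In `[Cl:9][c:10]1cc(c[cH:12][c:11]1-[c:14]1[c:16](nc(c[cH:15]1)NC(=O)c1ccnn1C)[NH2:18])F`, case B, the turning bond is C11-C14, which joins a benzene ring bearing chlorine and fluorine to a pyridine ring whose far edge holds an amide and, beyond it, a methylpyrazole. The step, each time, is a turn around the bond that joins two aromatic rings, through the plane. At the axis the drawings share a pattern: each benzene ring presents its chlorine on one flank, and each partner ring presents an amino group. They part at the partner ring itself, a triazole in one and a pyridine in the other, and in where that amino group sits, on a ring nitrogen in case A and on a ring carbon in case B. Both geometries and energies stem from the neural network potential OrbMol v2. The structures are read first and the energies after them, beginning with the triazole. Of the four atoms beside the axis of case A, N7 is bare, N1 bears an amino group, C8 bears a hydrogen and C5 bears a chlorine. On the way over, each ring carries its flanking atoms past those of the other. In the flat form of case A N1 lines up with C8, and N7 with C5. In the first minimum the twist about C4-C3 of case A is about 60°, at the transition state 0°, in the second minimum about 60°. Where N1 of case A passes C8, N6···H8 closes to 2.18 Å in the transition state. The pyridine compound follows, with carbon at every flank of its axis. Of the four atoms beside the axis of case B, C16 bears an amino group, C15 bears a hydrogen, C10 bears a chlorine and C12 bears a hydrogen. Going through the plane brings C10 of case B past C15 and C12 past C16. The angle between the two ring planes of case B goes from about 65° in the first minimum to 7° at the transition state and to about 75° in the second minimum. Where C10 of case B passes C15, the nearest approach is Cl9···H15 at 2.26 Å. At the transition state, where C12 of case B meets C16, H12···H18 is down to 1.82 Å. The angle C10-C11-C14 of case B is 123° in the first minimum, 126° at the saddle point and 122° in the second minimum. C11-C14 of case B is 1.48 Å in the first minimum, 1.50 Å in the transition structure and 1.49 Å in the second minimum. The potential approximates ωB97M-V with def2-TZVPD. In case A the chlorine meets a bare ring nitrogen, and in case B it meets a ring carbon with its hydrogen. Which axis, read from its flanks alone, carries the higher barrier? Gas-phase electronic energy is meant, measured from the starting minimum. The path over the top crosses a saddle point 7.4 kcal/mol above the start for case A, and the other path requires a climb of 16.6 kcal/mol to the saddle point for case B. Each barrier comes from one starting conformer only. The end of case A lies at 0.1 kcal/mol against the start, which counts as level. End minus start of case B comes to 0.1 kcal/mol, and the two count as level. Case B has the higher barrier, 9.2 kcal/mol above that of case A. The amide, the sulfur link and the fluorine all lie outside the flanks of the axis. The molecules differ in more than the groups next to the axis. Each figure belongs to the passage traced here. One saddle point was computed for each molecule, and others may exist.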